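`COC(=O)[c:2]1[n:8][n:6][n:5](-c2ccc(C(C)=O)cc2)[n:9]1`

The ring of the reactant has five atoms, C2, N8, N6, N5 and N9 in that order, and N9 is joined back to C2. C2 is the one ring carbon and carries a methyl ester group. N5 carries a phenyl ring with an acetyl group at its para position. N8 and N6 are bonded to each other and carry no substituent, and N9 stands between N5 and C2. The step runs as `COC(=O)[c:2]1[n:8][n:6][n:5](-c2ccc(C(C)=O)cc2)[n:9]1>>COC(=O)[C:2]#[N+:9][N-:5]c1ccc(C(C)=O)cc1.[N:8]#[N:6]`. C2-N8 breaks and N5-N6 breaks, N8 and N6 leave as dinitrogen, and C2, N9 and N5 stay bonded in a chain. As drawn, from left to right, this step is a loss of dinitrogen from a 2,5-disubstituted tetrazole to a nitrile imine.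

From these structures one would expect the main cost to lie in giving up the ring. The forecaster reasoned that the nitrile imine should also be a high-energy, charge-separated species. It argued that the ester group and the para-acetylphenyl group would spread the charge of the dipole, but that they could not make up for the lost ring. The forecaster expected dinitrogen to pay back much of the price of the two ring bonds. The forecaster concluded that the step should have a barrier set by these costs and should still end uphill in electronic energy.

Barriers are counted from the reactant at its lowest located minimum; unless something else is named they are given in electronic energy, in the gas phase, at ωB97M-V/def2-TZVP//B3LYP-D3(BJ)/def2-SVP. The calculation arrives at a 43.6 kcal/mol barrier in electronic energy above the reactant at its lowest located minimum at ωB97M-V/def2-TZVP//B3LYP-D3(BJ)/def2-SVP in the gas phase. The blind forecast of 38.0 kcal/mol for the barrier in electronic energy above the reactant at its lowest located minimum at ωB97M-V/def2-TZVP//B3LYP-D3(BJ)/def2-SVP in the gas phase lies 5.6 kcal/mol under the calculated value.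

Zero-point energy is the vibrational energy that a molecule retains even in its lowest vibrational state. With this term included, the count comes to a 39.8 kcal/mol barrier in electronic energy with zero-point energy above the reactant at its lowest located minimum at ωB97M-V/def2-TZVP//B3LYP-D3(BJ)/def2-SVP in the gas phase. The next kind of energy is enthalpy, with a 40.7 kcal/mol barrier in enthalpy above the reactant at its lowest located minimum at ωB97M-V/def2-TZVP//B3LYP-D3(BJ)/def2-SVP in the gas phase. Free energy in the harmonic treatment brings a 38.4 kcal/mol barrier in free energy (harmonic, 1 atm) above the reactant at its lowest located minimum at ωB97M-V/def2-TZVP//B3LYP-D3(BJ)/def2-SVP in the gas phase. For the other standard state, this treatment has a 38.4 kcal/mol barrier in free energy (harmonic, 1 M) above the reactant at its lowest located minimum at ωB97M-V/def2-TZVP//B3LYP-D3(BJ)/def2-SVP in the gas phase. With the low modes after Grimme, the count is a 38.8 kcal/mol barrier in free energy (low modes after Grimme, 1 atm) above the reactant at its lowest located minimum at ωB97M-V/def2-TZVP//B3LYP-D3(BJ)/def2-SVP in the gas phase. For the other standard state, that treatment has a 38.8 kcal/mol barrier in free energy (low modes after Grimme, 1 M) above the reactant at its lowest located minimum at ωB97M-V/def2-TZVP//B3LYP-D3(BJ)/def2-SVP in the gas phase.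

Back in electronic energy, the minimum at the reactant end of the path offers a starting point of its own, with a 43.5 kcal/mol barrier in electronic energy above the minimum at the reactant end of the path at ωB97M-V/def2-TZVP//B3LYP-D3(BJ)/def2-SVP in the gas phase.

What remains is where the step leads. The calculation reports a reaction energy in electronic energy between the minima at the two ends of the path at B3LYP-D3(BJ)/def2-SVP in the gas phase that comes to 13.5 kcal/mol. The path has a reaction energy in electronic energy between the minima at the two ends of the path at ωB97M-V/def2-TZVP//B3LYP-D3(BJ)/def2-SVP in the gas phase that comes to 16.6 kcal/mol. The step shows a reaction energy in electronic energy between the separate, relaxed molecules of the two sides at ωB97M-V/def2-TZVP//B3LYP-D3(BJ)/def2-SVP in the gas phase that comes to 19.0 kcal/mol. The blind forecast of 13.0 kcal/mol for the reaction energy in electronic energy between the separate, relaxed molecules of the two sides at ωB97M-V/def2-TZVP//B3LYP-D3(BJ)/def2-SVP in the gas phase lies 6.0 kcal/mol under the calculated value.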